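Start with the bonds that have to be made and broken in `COC/[CH:1]=[CH:4]/[CH2:3][O:7][CH:2]=[CH2:8]>>COC[C@H:1]([CH2:8][CH:2]=[O:7])[CH:4]=[CH2:3]`: C8-C1 forms, O7-C3 breaks. The step drawn here, read from left to right, is a Claisen-type [3,3]-sigmatropic rearrangement of an allyl vinyl or allyl aryl ether, sulfide or amine. What do you have on the left? An open-chain ether: O7 carries a vinyl group, C2 and C8, on one side, and on the other an allyl chain of C3, C4 and C1, its double bond between C4 and C1 drawn trans. What sits at the reacting atoms? C1 bears one hydrogen and a methoxymethyl group, C4 and C2 one hydrogen each, C3 and C8 two hydrogens each. And on the right? An aldehyde. C2-O7 rises to a double bond and C8-C2 drops to a single bond. C3-C4 rises to a double bond, giving a terminal vinyl group, and C4-C1 drops to a single bond. C1 is a stereocentre, drawn as a single configuration, holding its hydrogen, the methoxymethyl group, the vinyl group and the C8 methylene of the aldehyde chain. Both levels are run on one set of geometries, from B3LYP-D3(BJ)/def2-SVP; by reaction energy is meant the difference between the reactant and the product, each at its lowest located minimum; electronic energies in the gas phase are used throughout. From M06-2X/def2-TZVP to ωB97M-V/def2-TZVP this step's reaction energy goes from -14.3 kcal/mol to -17.3 kcal/mol, a shift of -3.0 kcal/mol. Among the 2,197 steps counted for this class, the median shift is -2.6 kcal/mol, with eight of ten between -3.4 kcal/mol and -1.4 kcal/mol; this step, one of those counted, lies inside that span. With a further step of this class in hand, the class's rule gives that step's reaction energy at ωB97M-V/def2-TZVP as the one at M06-2X/def2-TZVP less 2.6 kcal/mol, with a margin of 1.2 kcal/mol, as far as that span reaches from the median; such a margin covers the move from one level to the other and says nothing of the error left at the second. Applied to this step, the rule turns -14.3 kcal/mol into -16.9 kcal/mol (less 2.6 kcal/mol); at ωB97M-V/def2-TZVP the calculation gives -17.3 kcal/mol; the two values lie 0.4 kcal/mol apart, inside the margin.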